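Start with what is drawn. The first partner, `C[CH:2]=[C:4]=O`, has a methyl group on C2, and C2 is double-bonded to C4, which in turn carries a double-bonded oxygen. The second partner, `[CH2:9]=[CH:5]OCC`, has an ethoxy group on C5, and C5 is double-bonded to the methylene carbon C9. The product `CCO[C@H:5]1[CH2:9][C@H:2](C)[C:4]1=O` is a four-membered ring with a ketone in it. To get there, C4-C5 forms and C2-C9 forms. In the same step C2-C4 drops to a single bond, and C5-C9 drops to a single bond. In the ring the ethoxy-bearing carbon ends up next to the carbonyl carbon, and the methyl-bearing carbon sits on the other side of that carbonyl.

What would one say from the drawings alone? The forecaster reasoned that C4 is the strongly electrophilic site of the first partner, since it sits between the oxygen and the carbon-carbon double bond. It therefore expected the first contact to come at C4, so that C4-C5 should form earlier than C2-C9. The forecaster pictured one transition state near the middle of the path. It expected the second bond to close in a separate second phase on the way down to the product. The forecaster argued that positive charge would develop on the methylene carbon in this pairing, where it should find poor support, and it guessed its barrier with that in mind.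

Now the path itself, from the reactant end. Two conventions are needed for reading it: barriers are counted from the complex of the two partners; unless something else is named they are given in electronic energy, in the gas phase, at B3LYP-D3(BJ)/def2-SVP. Also, by bond order is meant the Wiberg bond order in the IAO basis.

The place to look on the way up is the pair of carbon-carbon contacts that will become the ring bonds: at 27% of the stretch of the path in which the bonds change the electronic energy at B3LYP-D3(BJ)/def2-SVP in the gas phase is 22.6 kcal/mol above the complex of the two partners, with C2-C9 at 2.60 Å (bond order 0.10), C4-C5 at 2.00 Å (0.29). The top of the hill comes next, and the calculation finds a 26.6 kcal/mol barrier in electronic energy above the complex of the two partners at B3LYP-D3(BJ)/def2-SVP in the gas phase. A second functional on the same geometry gives a 29.7 kcal/mol barrier in electronic energy above the complex of the two partners at ωB97M-V/def2-TZVP//B3LYP-D3(BJ)/def2-SVP in the gas phase. On the height of the hill, the blind forecast of 22.0 kcal/mol for the barrier in electronic energy above the complex of the two partners at B3LYP-D3(BJ)/def2-SVP in the gas phase lies 4.6 kcal/mol under the calculated value.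

Where along the bond changes does that top sit? The blind forecast that the transition state would be central holds: judged by how far the bond changes have come, the transition state is central.

Then the question of sequence between the two ring bonds. The forecast that C4-C5 would change before C2-C9 along the path holds: along the path C4-C5 changes before C2-C9.

What remains is the way down to the ring and whether it divides into parts. As for the form of the path, the forecast that the path would run in two stages does not hold: the path has a single stage.

The last thing to check is where the two new ring bonds stand at the product end of the stretch: at 99% of the stretch of the path in which the bonds change the electronic energy at B3LYP-D3(BJ)/def2-SVP in the gas phase is 0.7 kcal/mol above the complex of the two partners, with C2-C9 at 1.76 Å (bond order 0.87), C4-C5 at 1.54 Å (0.91).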